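What changes between the two sides of `CC(C)C/[N:2]=[C:8](\C)[N:1]=[N+:5]=[N-:3]>>CC(C)C[n:2]1[c:8](C)[n:1][n:5][n:3]1`, and what does the calculation give for this step and for a further step of its class?

As drawn, from left to right, this step is an azide-tetrazole ring closure.

N2-N3 has to be made, and the drawing has no bond that breaks. The left side, `C/[C:8]([N:1]=[N+:5]=[N-:3])=[N:2]\CC(C)C`, is an imidoyl azide. Its carbon C8 carries a methyl group, a double bond to N2 and a single bond to N1. N1 is the inner end of the azide chain, which runs on through N5 to the outer nitrogen N3; the drawing puts a formal plus charge on N5 and a formal minus charge on N3. N2 has two neighbours, C8 and the methylene carbon of an isobutyl group. The right side, `C[c:8]1[n:1][n:5][n:3][n:2]1CC(C)C`, is a tetrazole with no formal charges. Its five-membered ring runs N2, C8, N1, N5, N3 and is closed by the new bond N2-N3, and it has C8 as its one carbon atom and four nitrogen atoms. N2 now has three neighbours, and the isobutyl group stands on this ring nitrogen. The methyl group stands on C8. With the ring written in localised bonds, C8-N1 rises to a double bond, and N2-C8 and N1-N5 each drop to a single bond.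

Each reaction energy is taken between the reactant and the product, each at its lowest located minimum; the two levels differ in how the energy is computed, not in the structures: the geometries are those of B3LYP-D3(BJ)/def2-SVP; all energies are electronic energies in the gas phase. For this step the calculation gives a reaction energy of -20.9 kcal/mol at M06-2X/def2-TZVP and of -23.5 kcal/mol at ωB97M-V/def2-TZVP, a shift of -2.6 kcal/mol. Over 401 counted steps of this class, the shift has its median at -2.4 kcal/mol; -2.9 kcal/mol to -2.2 kcal/mol holds eight of ten; among those counted, this step lies inside that span. With a further step of this class in hand, take 2.4 kcal/mol off its reaction energy at M06-2X/def2-TZVP to estimate the one at ωB97M-V/def2-TZVP, allowing 0.5 kcal/mol, that span's farthest reach from its median; that margin is on the change of level alone. Worked on this step, -20.9 kcal/mol less 2.4 kcal/mol makes -23.3 kcal/mol; the calculation at ωB97M-V/def2-TZVP has -23.5 kcal/mol; the difference, 0.2 kcal/mol, is inside the margin.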